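Start with the molecule as drawn, `CO[C:9](=[CH2:1])[O:4][CH2:3]/[CH:2]=[CH:6]/c1ccc([N+](=O)[O-])cc1`, and walk along its labelled atoms. C9 carries three things: a methoxy group, the oxygen O4, and the methylene end C1, joined to it by a double bond. From O4 the chain goes on to C3, a methylene carbon, and then to C2. C2 is joined by a double bond to C6, and C6 bears the para-nitrophenyl ring. And what sits at the two ends of this chain? You have a methylene carbon at C1, and at C6 a carbon bearing the ring. Keep those two atoms in mind and read the reaction: `CO[C:9](=[CH2:1])[O:4][CH2:3]/[CH:2]=[CH:6]/c1ccc([N+](=O)[O-])cc1>>CO[C:9]([CH2:1][C@@H:6](c1ccc([N+](=O)[O-])cc1)[CH:2]=[CH2:3])=[O:4]`.

What changes? C1-C6 forms and O4-C3 breaks. C9-O4 rises to a double bond and C3-C2 rises to a double bond, while C1-C9 drops to a single bond and C2-C6 drops to a single bond. The product is an ester, with O4 now the carbonyl oxygen on C9. C6 has become a stereocentre, carrying four different groups.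

Where is the fork, then, if both paths make and break the same bonds? It lies in the shape of the ring of six atoms at the transition state. On one path these atoms lie roughly as in the chair form of cyclohexane, and that path ends in `[CH2:3]=[CH:2][C@@H:6]([CH2:1][C:9](=[O:4])OC)c1ccc([N+](=O)[O-])cc1`. On the other they lie roughly as in the boat form, and that path ends in `[CH2:3]=[CH:2][C@H:6]([CH2:1][C:9](=[O:4])OC)c1ccc([N+](=O)[O-])cc1`. Compare the two drawings and you see that they are mirror images, but the configuration drawn at C6 is arbitrary: the reactant is achiral, so each path gives both enantiomers.

What might you guess from the structures alone? Here is what the forecaster thought from them. The forecaster reasoned that the chair should keep the six atoms staggered all the way round, with the forming and breaking bonds well aligned. It reasoned that the trans alkene would place the para-nitrophenyl group on C6 in a pseudoequatorial position. The forecaster pictured a boat in which the two termini would be eclipsed and the aryl group would come close to the other end of the array. It argued that the aryl group should enlarge the penalty of the boat. The forecaster expected that the chair path would have the lower barrier, and it judged that the two transition states would lie apart by a figure that it named.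

Now the energies. Unless something else is named, an energy here is an electronic energy at ωB97M-V/def2-TZVP on geometries from B3LYP-D3(BJ)/def2-SVP in the gas phase and a barrier is counted from the reactant at its lowest located minimum. The blind forecast that the chair path would have the lower barrier holds: the barrier in electronic energy above the reactant at its lowest located minimum at ωB97M-V/def2-TZVP//B3LYP-D3(BJ)/def2-SVP in the gas phase on the boat path, 25.8 kcal/mol, is higher than that on the chair path, 24.5 kcal/mol. On the size of the gap, the blind forecast of 4.0 kcal/mol for the gap by which the chair path would lie below the other, both barriers taken in electronic energy above the reactant at its lowest located minimum at ωB97M-V/def2-TZVP//B3LYP-D3(BJ)/def2-SVP in the gas phase, came out 2.7 kcal/mol too large.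

What stands at the end of the comparison? The chair path is favoured over the boat path, of the paths computed, and the barrier in electronic energy above the reactant at its lowest located minimum at ωB97M-V/def2-TZVP//B3LYP-D3(BJ)/def2-SVP in the gas phase of the chair path lies 1.3 kcal/mol below that of the boat path.

And the products at the end of each path? The reaction energy in electronic energy between the reactant and the product, each at its lowest located minimum at ωB97M-V/def2-TZVP//B3LYP-D3(BJ)/def2-SVP in the gas phase on the boat path, -34.0 kcal/mol, and that on the chair path, -34.0 kcal/mol, are about the same.

Next come the saddle points themselves. By bond order is meant the Wiberg bond order in the IAO basis, by charge the IAO charge, at B3LYP-D3(BJ)/def2-SVP. Where along the path do the two transition states stand? The transition state is early in both paths. Which of the two drawn changes has moved on further, the new bond C1-C6 or the old bond O4-C3? Begin with the chair: O4-C3 is further along than C1-C6 at the chair transition state. Now the other shape: at the boat transition state, C1-C6 is less advanced than O4-C3. Set the two saddle points next to each other, bond by bond and atom by atom, and the two paths are about the same in the share of its change in bond order that C1-C6 has made, the share of its change in bond order that O4-C3 has made, the charge on C1, the charge on O4, the charge on C3 and the charge on C6, all at the transition state.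

One last question: what do the barriers look like with the method that supplied the geometries? The barrier in electronic energy above the reactant at its lowest located minimum at B3LYP-D3(BJ)/def2-SVP in the gas phase on the boat path, 20.2 kcal/mol, and that on the chair path, 19.2 kcal/mol, are about the same.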